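`C/[N+:2]([CH2-:7])=[CH:3]/[C:1](C)=O.OC[C:4]#[CH:5]`

Both reactions share the partner `OC[C:4]#[CH:5]`, whose carbon-carbon triple bond runs between C4 and C5 and whose hydroxymethyl group stands on C4. Both also share a three-atom unit of C3, N2 and C7, with a methyl group on N2 and a methylene end at C7. In each reaction two bonds form, C3-C5 and C7-C4, and a ring of five atoms closes through N2. The acetyl member is drawn as `C/[N+:2]([CH2-:7])=[CH:3]/[C:1](C)=O.OC[C:4]#[CH:5]>>C[N:2]1[CH2:7][C:4](CO)=[CH:5][C@H:3]1[C:1](C)=O`. The hydrogen member is drawn as `C[N+:2](=[CH2:3])[CH2-:7].OC[C:4]#[CH:5]>>C[N:2]1[CH2:3][CH:5]=[C:4](CO)[CH2:7]1`. One group separates them: C3 bears an acetyl group in one and a hydrogen in the other. The change sits directly on a reacting atom, C3, which gains a bond to C5. The acetyl carbon C1 stands next to that atom.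

This leaves three open questions. What does the group do to the barrier? Does it reach the new bond at its own atom alone, or the bond at the other end of the unit as well? What happens at the saddle point to each of the two new bonds?

The setting, unless another is named: electronic energy, ωB97M-V/def2-TZVP//B3LYP-D3(BJ)/def2-SVP, the gas phase, with a barrier measured from the separated molecules. In the calculation, going from the hydrogen member to the acetyl member raises the barrier in electronic energy above the separated molecules at ωB97M-V/def2-TZVP//B3LYP-D3(BJ)/def2-SVP in the gas phase by 7.1 kcal/mol, from -2.4 kcal/mol to 4.7 kcal/mol.

Next comes the transition state of each member, and with it the bond on the atom that carries the group. In the optimised structures, C3-C5 at the transition state of the acetyl member, 2.48 Å, is shorter than that bond at the transition state of the hydrogen member, 2.56 Å. The other new bond forms at the opposite end of the unit, where C7 lies two bonds from C3 through N2. At that end, C7-C4 at the transition state of the hydrogen member, 2.57 Å, is longer than that bond at the transition state of the acetyl member, 2.31 Å. Each transition state can also be read on its own, one distance against the other. Read in this way, C3-C5 at the transition state of the hydrogen member, 2.56 Å, and C7-C4, 2.57 Å, are about the same. With the acetyl group on C3, C7-C4 at the transition state of the acetyl member, 2.31 Å, is shorter than C3-C5, 2.48 Å.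

Beside the distances stand the bond orders. For what follows, by bond order is meant the Wiberg bond order in the IAO basis, at B3LYP-D3(BJ)/def2-SVP. In the computed structure, C3-C5 and C7-C4 are about equally far along at the transition state of the hydrogen member. Setting the two members side by side, the mean share of their change in bond order that the two forming bonds have made at the transition state of the acetyl member, 24%, is larger than that at the transition state of the hydrogen member, 14%. For the evenness of the two forming bonds, the synchronicity at the transition state of the acetyl member, 0.88, is smaller than that at the transition state of the hydrogen member, 0.96. On the position of the saddle point along the path, the transition state is early in both members.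

Both paths end at the ring, and at that end of the step the reaction energy in electronic energy between the separate, relaxed molecules of the two sides at ωB97M-V/def2-TZVP//B3LYP-D3(BJ)/def2-SVP in the gas phase for the hydrogen member, -88.8 kcal/mol, is lower than that for the acetyl member, -72.7 kcal/mol.

And the C7-C4 distance at the transition state, beside the barrier?

In this pair the lower barrier in electronic energy above the separated molecules at ωB97M-V/def2-TZVP//B3LYP-D3(BJ)/def2-SVP in the gas phase goes with the longer C7-C4 distance at the transition state.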